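The bonds to make and break are read off `CC(=O)[C:1](=[CH2:3])[CH2:5][O:6][S@:7](C)=O>>CC(=O)[C:1]([CH2:3][S@@:7](C)(=O)=[O:6])=[CH2:5]`: C3-S7 forms and C5-O6 breaks. The step drawn here, read from left to right, is a [2,3] rearrangement of an allyl sulfinate to an allyl sulfone. The reactant `[CH2:3]=[C:1]([CH2:5][O:6][S@:7](C)=O)C(C)=O` is built on an allyl unit of three carbons. C1 is joined by a double bond to the methylene carbon C3 and by a single bond to the methylene carbon C5, and it also carries an acetyl group. C5 is bound to O6, and O6 is bound to the sulfur S7. S7 carries a methyl group and one doubly bonded oxygen, and it is drawn as a stereocentre. In the product `[CH2:5]=[C:1]([CH2:3][S:7](C)(=O)=[O:6])C(C)=O`, S7 sits on C3 and carries the methyl group and two doubly bonded oxygens, O6 being one of them. C3-C1 drops to a single bond. C1-C5 rises to a double bond, which leaves C5 as the methylene end of the new alkene. O6-S7 rises to a double bond. At the saddle point the reacting atoms C1, C3, S7, O6 and C5 form a ring of five atoms. The barriers told here are electronic energies, all at B3LYP-D3(BJ)/def2-SVP; nothing was optimised in a solvent model: the gas-phase geometries are kept, and the energy in such a model is computed on them as they are; barriers are heights above the reactant at its lowest located minimum. This step's barrier is 33.0 kcal/mol in the gas phase and 29.8 kcal/mol in a conductor-like polarizable continuum model of acetonitrile: the change of medium shifts the barrier by -3.2 kcal/mol. Taking the 96 counted steps of the class together, the same change of medium shifts the barrier by -3.2 kcal/mol in the median, and by -4.4 kcal/mol to -2.5 kcal/mol in eight of ten; this step belongs to those counted and lies within that span. Where a further step of this class comes in, take 3.2 kcal/mol off the value in the gas phase, and the result estimates that step's barrier in the conductor-like model of acetonitrile, in most cases within 1.2 kcal/mol (so far does the span reach from its median); no error of a continuum model is in that margin, only the spread of the shift. Put to this step, the rule gives 33.0 kcal/mol less 3.2 kcal/mol, or 29.8 kcal/mol: to the tenth the barrier computed in the conductor-like model of acetonitrile; without the 3.2 kcal/mol of the rule the gap is 3.2 kcal/mol.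

How often such an estimate holds was counted on some computed cases of the class; for further cases it may hold less often.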